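Given only the drawing `C[C@@H:2]([O:8][CH:3]=[CH2:5])[C:1]#[C:4]c1cccc(F)c1>>C[CH:2]=[C:1]=[C:4](c1cccc(F)c1)[CH2:5][CH:3]=[O:8]`, the forecaster pictured O8, C3, C5, C4, C1 and C2 as a single cyclic array. In the reactant, O8 carries the vinyl group made up of C3 and C5 and is also bonded to C2. C2 bears a methyl group and a hydrogen and is joined to the alkyne carbon C1. The other alkyne carbon, C4, carries a phenyl ring with a fluorine in the meta position. As drawn, C5-C4 forms and O8-C2 breaks, while C3-O8 rises to a double bond and C5-C3 drops to a single bond. The product therefore has an aldehyde at C3 and an allene across C2, C1 and C4. The methyl group stays on C2, the aryl ring stays on C4, and C5 becomes a methylene link between C4 and the aldehyde carbon.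

The forecaster reasoned that the methyl group on C2 would stabilise a partial positive charge developing on the propargylic fragment, and that bond breaking would run a little ahead of bond formation. The fluorophenyl ring on C4 was thought to conjugate with the developing allene, which should lower the barrier and let the forming bond stay fairly long. The forecaster judged the inductive pull of the meta fluorine too mild to change this picture. The forecaster reasoned that turning an alkyne into an allene would make the step somewhat less favourable than the simple allyl case, and it guessed one figure for the barrier from these considerations. It expected a loose geometry with the forming C5-C4 bond longer than the breaking O8-C2 bond. Both bonds should stand roughly midway between their reactant and product values, and the transition state should be central.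

As drawn, from left to right, this step is a propargyl Claisen-type [3,3]-sigmatropic rearrangement to an allene. In the computed transition state, the group on the carbon losing its bond to oxygen is pseudo-equatorial: seen along the breaking bond, it lies farther than that carbon's hydrogen from the carbon beyond the oxygen; the pseudo-axial arrangement was not computed, so this barrier is that of the pseudo-equatorial arrangement alone and is not shown to be the reaction's lowest.

The calculation locates a saddle point with a single imaginary frequency of 420i cm-1, and the reacting atoms form a ring of six atoms there. C5-C4 makes up 55% of the stretching of the two forming and breaking bonds in the imaginary mode. Along the path the bonds change in one stage.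

The next question is how far each of the two drawn bonds has stretched or closed at that point. The bond that opens begins with an O8-C2 distance of 1.43 Å at the reactant end of the path, and the optimised saddle point has an O8-C2 distance of 1.92 Å at the transition state. The forecast of 2.00 Å for O8-C2 was 0.08 Å too long, which counts as a hit. The new carbon-carbon bond ends with a C5-C4 distance of 1.52 Å at the product end of the path, and the saddle point holds a C5-C4 distance of 2.31 Å at the transition state. The forecast of 2.25 Å for C5-C4 was 0.06 Å too short, which counts as a hit.

Distances alone leave open how much bonding each atom pair still shares, and bond orders address that. By bond order is meant the Wiberg bond order in the IAO basis, by charge the IAO charge, at B3LYP-D3(BJ)/def2-SVP. The two drawn bonds carry a bond order of 0.28 for C5-C4 at the transition state and a bond order of 0.41 for O8-C2. The part of the ring that becomes the aldehyde has a bond order of 1.39 for C3-O8 and a bond order of 1.52 for C5-C3. The part that becomes the allene has a bond order of 1.38 for C2-C1 and a bond order of 2.37 for C1-C4. The oxygen atom is the one that ends up in the carbonyl group, and its charge is worth a look: the reactant has a charge of -0.33 e on O8 at the reactant end of the path, beside a charge of -0.43 e on O8 at the transition state.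

How far have the two drawn bonds come on the way to the product? C5-C4 has covered 28% of the way to its product bond order, and O8-C2 has covered 56% of the way to its product bond order. The two forming and breaking bonds have made 42% of their change in bond order on average. At the transition state, C5-C4 is less advanced than O8-C2, and the saddle point has a synchronicity of 0.67 at the transition state. The blind forecast that the transition state would be central holds: the saddle point is central.

What remains is the energy of the step. Energies are given in free energy (low modes after Grimme, 1 atm) at ωB97M-V/def2-TZVP//B3LYP-D3(BJ)/def2-SVP in the gas phase, unless something else is named, and a barrier is counted from the reactant at its lowest located minimum. The two ends of the step are separated by a reaction energy of -19.1 kcal/mol in free energy (low modes after Grimme, 1 atm) between the separate, relaxed molecules of the two sides at ωB97M-V/def2-TZVP//B3LYP-D3(BJ)/def2-SVP in the gas phase. A continuum treatment of the surrounding medium comes next, with one polar and one nonpolar liquid. Going from the gas phase to the SMD (solvation model based on density) continuum model of acetonitrile at B3LYP-D3(BJ)/def2-SVP, in electronic energy, moves the barrier, counted from the reactant at its lowest located minimum, by 0.1 kcal/mol, which counts as about the same. Going from the gas phase to the SMD (solvation model based on density) continuum model of toluene at B3LYP-D3(BJ)/def2-SVP, in electronic energy, moves the barrier, counted from the reactant at its lowest located minimum, by 0.2 kcal/mol, which counts as about the same. The height of the barrier itself was evaluated with several functionals. On the geometries optimised at B3LYP-D3(BJ)/def2-SVP, the saddle point's and those of the minima on both sides, the barrier in free energy (low modes after Grimme, 1 atm) above the reactant at its lowest located minimum in the gas phase comes to 25.7 kcal/mol at B3LYP-D3(BJ)/def2-SVP, 24.2 kcal/mol at B3LYP-D3(BJ)/def2-TZVP, 32.8 kcal/mol at M06-2X/6-31G(d), 31.7 kcal/mol at ωB97X-D/def2-TZVP and 31.4 kcal/mol at ωB97M-V/def2-TZVP. The blind forecast of 31.0 kcal/mol for the barrier in free energy (low modes after Grimme, 1 atm) above the reactant at its lowest located minimum at ωB97M-V/def2-TZVP//B3LYP-D3(BJ)/def2-SVP in the gas phase was 0.4 kcal/mol too low, which counts as a hit.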